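`CO[C:7]1=[C:1](C)[N:6](C)[C:4](=[O:3])[C:10]1=[O:8]`

The two molecules differ at one position: C7 carries a methoxy group in `CO[C:7]1=[C:1](C)[N:6](C)[C:4](=[O:3])[C:10]1=[O:8]` and an ethoxycarbonyl group in `CCOC(=O)[C:7]1=[C:1](C)[N:6](C)[C:4](=[O:3])[C:10]1=[O:8]`. In both structures C1 and N6 each carry a methyl group.

Both members run one step, written out here for the methoxy member: `CO[C:7]1=[C:1](C)[N:6](C)[C:4](=[O:3])[C:10]1=[O:8]>>CO[C:7](/[C:1](C)=[N:6]/C)=[C:10]=[O:8].[C-:4]#[O+:3]`. The ring opens and sheds C4 with O3 as carbon monoxide, and N6-C4 and C4-C10 break. C10-C7 rises to a double bond, C7-C1 drops to a single bond, N6-C1 rises to a double bond, and C4-O3 rises to a triple bond. C7 keeps its three neighbours. The varied group therefore sits on an atom whose two ring bonds change order, next to C10, an end of one breaking bond.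

What does the exchange at C7 do to the barrier, and what happens at the two breaking bonds? Unless something else is named, an energy here is an electronic energy at ωB97M-V/def2-TZVP on geometries from B3LYP-D3(BJ)/def2-SVP in the gas phase, and a barrier is counted from the minimum at the reactant end of the path. The calculation finds that going from the ethoxycarbonyl member to the methoxy member raises the barrier in electronic energy above the minimum at the reactant end of the path at ωB97M-V/def2-TZVP//B3LYP-D3(BJ)/def2-SVP in the gas phase by 4.1 kcal/mol, from 45.1 kcal/mol to 49.2 kcal/mol.

Now the transition state of each member, one bond at a time. The bond orders are of Wiberg's kind, in the IAO basis, at B3LYP-D3(BJ)/def2-SVP. The ring atom beside the varied position is C10. How far has C4-C10 come at the saddle point? The share of its change in bond order that C4-C10 has made at the transition state of the ethoxycarbonyl member, 77%, and that at the transition state of the methoxy member, 79%, are about the same. In the optimised structures, C4-C10 at the transition state of the ethoxycarbonyl member, 2.34 Å, is shorter than that bond at the transition state of the methoxy member, 2.38 Å.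

The other breaking bond ties C4 to the ring nitrogen N6, with C1 between N6 and C7. How far has N6-C4 come? The share of its change in bond order that N6-C4 has made at the transition state of the ethoxycarbonyl member, 72%, is smaller than that at the transition state of the methoxy member, 78%. As a distance, N6-C4 at the transition state of the methoxy member, 2.16 Å, is longer than that bond at the transition state of the ethoxycarbonyl member, 2.09 Å.

Where on the path do the two saddle points stand? The transition state is late in both members.

Where does the step end? In the calculation, the reaction energy in electronic energy between the minima at the two ends of the path at ωB97M-V/def2-TZVP//B3LYP-D3(BJ)/def2-SVP in the gas phase for the ethoxycarbonyl member, 29.1 kcal/mol, is lower than that for the methoxy member, 36.9 kcal/mol.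

Does the N6-C4 distance at the transition state go along with the barrier here?

In this pair the lower barrier in electronic energy above the minimum at the reactant end of the path at ωB97M-V/def2-TZVP//B3LYP-D3(BJ)/def2-SVP in the gas phase goes with the shorter N6-C4 distance at the transition state.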